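Let us take stock of what the forecaster could see, and what it could not. It had the two reactants, `O[CH2:3][NH2:2]` and `C[C:8]#[C:7]C`, the two products, `[H]/[N:2]=[CH:3]\O` and `C/[CH:8]=[CH:7]\C`, and the list of bonds that change. It had no geometry of the saddle point, no bond order and no energy.

What do the drawn structures tell you? In the reactant C3 carries H3 and the hydroxyl group, and its neighbour N2 carries H2. In the other reactant C7 and C8 share a triple bond, each with one methyl group. Compare this with the product side: C3-H3 breaks and N2-H2 breaks, while H3-C7 forms and H2-C8 forms. C3-N2 rises to a double bond. C7-C8 drops to a double bond. Count the reacting atoms and you find six, arranged as a ring at the transition state.

How did the forecaster reason from there? The forecaster pictured a double hydrogen transfer in a single cyclic arrangement. It reasoned that the lone pair on nitrogen and the hydroxyl oxygen would both stabilise the developing double bond of the donor. The forecaster thought that H3 would carry hydridic character and that H2 would carry protic character. This polarity was expected to bring the barrier down compared with a nonpolar transfer between hydrocarbons. Against that, the forecaster argued that the alkyne has no group to pull electron density toward it. It expected the breaking of the strong bond from saturated carbon to hydrogen to be the costly part. On the position of the transition state, the forecaster reasoned that release of energy would pull it toward the reactant side. It also reasoned that stretching two strong bonds and bending the linear alkyne would push it the other way, so that the transition state should be central. Both breaking bonds were expected to be moderately stretched. The forecaster thought that the hydridic hydrogen would be slightly further along than the protic one.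

Now to the calculation.

Bond orders (Wiberg, IAO basis) and IAO charges are ours, at B3LYP-D3(BJ)/def2-SVP on the geometries of the RGD1 data set. The saddle point and the energies are that set's own: electronic energies at B3LYP-D3/TZVP in the gas phase, each side as the set optimised it, each molecule on its own. The set assigned the saddle point to this reaction with a trained classifier, and it reports no path followed from it at a DFT level.

Where do the two hydrogens sit at the saddle point? The calculation gives H3-C7 at 1.35 Å and H2-C8 at 1.49 Å and C3-H3 at 1.35 Å and N2-H2 at 1.20 Å at the transition state. Take H3, between its two carbons: at the transition state, C3-H3 and H3-C7 are about equally far along. In shares of change, C3-H3 has made 49% of its change in bond order at the transition state, and H3-C7 has made 48% of its change in bond order. Now take H2, between nitrogen and carbon: N2-H2 and H2-C8 are about equally far along at the transition state. Here N2-H2 has made 37% of its change in bond order at the transition state, and H2-C8 has made 35% of its change in bond order. For the four as a group, on average the four forming and breaking bonds stand at 42% of their change in bond order. The calculation also gives a synchronicity of 0.90 at the transition state.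

What of the two bonds that only change their order? The calculation gives C3-N2 with a bond order of 1.29 at the transition state and C7-C8 with a bond order of 2.24. And the charges on the two hydrogens? It gives H3 with a charge of 0.10 e and H2 with a charge of 0.19 e.

How high is the saddle point? The calculation gives a barrier of 43.3 kcal/mol above the separate reactants. For the step as a whole it gives a reaction energy that comes to -20.0 kcal/mol. For the way back it gives a reverse barrier above the separate products that comes to 63.3 kcal/mol.

That leaves the verdicts, item by item. On the position of the transition state: the blind forecast that the transition state would be central holds: this is a central transition state. On the bond from C3 to H3: the blind forecast of 1.35 Å for C3-H3 at the transition state was exactly right, which counts as a hit. On the bond from N2 to H2: the forecast of 1.30 Å for N2-H2 was 0.10 Å too long, which counts as a hit. On the barrier: the blind forecast of 38.0 kcal/mol for the barrier was 5.3 kcal/mol too low.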